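We start with what sits on the reacting atoms in the step as drawn, `C/C=[C:7](C)\[C:5](=[C:4](/N)O)[NH2:2]>>C/C=[C:7](/C)[C:4](N)(O)[C-:5]=[NH2+:2]`. On the left, C4 carries an amino group and a hydroxyl group and is double-bonded to C5. C5 carries the amino group with N2, and it also holds C7. C7 has a methyl group of its own and a double bond to a carbon that bears a second methyl group. Neither side of the arrow holds a ring, and the left side carries no formal charges.

On the right, C7 stands on C4, which now has four single bonds: to its amino group, to its hydroxyl group, to C7 and to C5. C5 has a formal negative charge, N2 has a formal positive charge, and those two atoms are joined by a double bond. Reading across the arrow, the new bond is C4-C7, and C5-C7 is lost. C5-N2 rises to a double bond and C4-C5 drops to a single bond. The unit around C7 has gone from one carbon of the old double bond to the other.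

The saddle point and the minima on both sides were optimised at B3LYP-D3(BJ)/def2-SVP. At that saddle point, three of the four labelled atoms form a ring, and a bond that changes, C5-N2, lies outside it.

Two questions stand on the board. How high is this saddle point above the reactant end of the path? And how far does that number differ when other levels are laid over these structures, each as a single point?

The level is B3LYP-D3(BJ)/def2-SVP in the gas phase and the energies are given in electronic energy, unless something else is named; a barrier is counted from the minimum at the reactant end of the path. For this step we write down a barrier in electronic energy above the minimum at the reactant end of the path at B3LYP-D3(BJ)/def2-SVP in the gas phase that comes to 72.3 kcal/mol. For the whole step we add a reaction energy of 47.0 kcal/mol in electronic energy between the minima at the two ends of the path at B3LYP-D3(BJ)/def2-SVP in the gas phase.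

We now turn to B3LYP/def2-SVP, the first single point on these structures. We write a barrier in electronic energy above the minimum at the reactant end of the path at B3LYP/def2-SVP//B3LYP-D3(BJ)/def2-SVP in the gas phase that comes to 72.2 kcal/mol on the board. Beside it we write a reaction energy of 47.0 kcal/mol in electronic energy between the minima at the two ends of the path at B3LYP/def2-SVP//B3LYP-D3(BJ)/def2-SVP in the gas phase. At B3LYP-D3(BJ)/def2-SVP, in electronic energy, the D3(BJ) dispersion term moves the barrier, counted from the minimum at the reactant end of the path, by 0.2 kcal/mol, which counts as about the same.

The next column on the board is again a single point on these structures. For this step we note a barrier in electronic energy above the minimum at the reactant end of the path at M06-2X/def2-TZVP//B3LYP-D3(BJ)/def2-SVP in the gas phase that comes to 70.0 kcal/mol. For the whole step we note a reaction energy of 44.2 kcal/mol in electronic energy between the minima at the two ends of the path at M06-2X/def2-TZVP//B3LYP-D3(BJ)/def2-SVP in the gas phase. Going from B3LYP-D3(BJ)/def2-SVP to M06-2X/def2-TZVP//B3LYP-D3(BJ)/def2-SVP, in electronic energy in the gas phase, lowers the barrier, counted from the minimum at the reactant end of the path, by 2.4 kcal/mol.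

The last column is a single point on these structures as well. For this step we note a barrier in electronic energy above the minimum at the reactant end of the path at ωB97M-V/def2-TZVP//B3LYP-D3(BJ)/def2-SVP in the gas phase that comes to 69.3 kcal/mol. For the whole step we note a reaction energy of 41.8 kcal/mol in electronic energy between the minima at the two ends of the path at ωB97M-V/def2-TZVP//B3LYP-D3(BJ)/def2-SVP in the gas phase. Going from B3LYP-D3(BJ)/def2-SVP to ωB97M-V/def2-TZVP//B3LYP-D3(BJ)/def2-SVP, in electronic energy in the gas phase, lowers the barrier, counted from the minimum at the reactant end of the path, by 3.0 kcal/mol.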